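`C[N-:6][N+:7]#[C:1]C(F)(F)F.C[C:4]([N+](=O)[O-])=[CH2:8]`

Two bonds have to be made, C1-C4 and N6-C8, and none has to be broken outright; C4-C8 drops to a single bond, and C1-N7, drawn as a triple bond in the reactant, is drawn as a double bond in the product. The three-atom component is `C[N-:6][N+:7]#[C:1]C(F)(F)F`, a chain of C1, N7 and N6 in which N7 carries the formal positive charge and N6 the formal negative charge. A trifluoromethyl group sits on C1 and a methyl group on N6, while N7 bears no substituent. The two-carbon component is the alkene `C[C:4]([N+](=O)[O-])=[CH2:8]`. Its C4 bears a methyl group and a nitro group, and its C8 is an unsubstituted methylene end. The substituted carbon of this molecule therefore meets the carbon end of the chain, and the methylene end meets the nitrogen end. At the transition state the reacting atoms form a ring of five atoms. The product is `C[N:6]1[N:7]=[C:1](C(F)(F)F)[C@:4](C)([N+](=O)[O-])[CH2:8]1`, a five-membered ring that runs N6, N7, C1, C4, C8 and back to N6. The formal charges on N6 and N7 are gone from the drawing, and the ring holds one carbon-nitrogen double bond, between C1 and N7. Every substituent stays on the atom that brought it. The methyl group remains on N6, now a ring nitrogen joined to C8. The trifluoromethyl group remains on C1. C4 keeps its methyl and nitro groups and, with four different substituents, is a quaternary stereocentre, drawn in one configuration. The trifluoromethyl and nitro groups thus stand on neighbouring ring atoms, and C8 is a ring methylene between C4 and N6. 33 reactions that we have computed ourselves make up a card of this reaction's class: each, as drawn, a 1,3-dipolar cycloaddition of a nitrile imine to an alkene, each with a path that joins its two ends; all of them are computed here along the path that bonds the substituted carbon of the alkene to the carbon end of the dipole, and pair a nitrile imine with a 1,1-disubstituted alkene, allene, a doubly activated cyclic alkene or a doubly activated open-chain alkene. The level is ωB97M-V/def2-TZVP//B3LYP-D3(BJ)/def2-SVP in the gas phase, the energies are electronic, and a barrier counts from the separated molecules. On the card the middle eight tenths of the barriers run from 3.4 kcal/mol to 11.7 kcal/mol, around a median of 7.8 kcal/mol. The card's test on itself: each member is left out in turn and given the median of the others; the mean absolute error is 3.2 kcal/mol, and 39% of the estimates lie within two kcal/mol. The card's estimate for this reaction, made without it, comes to 8.0 kcal/mol. Its calculated barrier is 6.4 kcal/mol. That lies inside the span of the card's middle eight tenths. The estimate came out 1.6 kcal/mol too high, a miss smaller than the card's mean error of 3.2 kcal/mol. At the saddle point, for C1-C4 eight of ten of the card's reactions have 2.29 Å to 2.45 Å, the card estimates 2.34 Å, and the calculation gives 2.37 Å; for N6-C8 eight of ten of the card's reactions have 2.18 Å to 2.43 Å, the card estimates 2.36 Å, and the calculation gives 2.31 Å. The saddle point is early, judged by how far the bond changes have come.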